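Both reactions start from the nitro-substituted diene `[CH2:8]=[CH:6]/[CH:7]=[CH:5]/[N+](=O)[O-]`, whose nitro group sits on C5 and whose other end is the methylene carbon C8. The partner is an aldehyde, `[O:9]=[CH:4]Cc1ccco1` in the 2-furyl member and `CN(C)C(=O)C[CH:4]=[O:9]` in the dimethylcarbamoyl member. The carbonyl carbon C4 bears one hydrogen and a methylene group. The drawn reaction of the 2-furyl member is `O=[N+]([O-])/[CH:5]=[CH:7]/[CH:6]=[CH2:8].c1coc(C[CH:4]=[O:9])c1>>O=[N+]([O-])[C@H:5]1[CH:7]=[CH:6][CH2:8][C@H:4](Cc2ccco2)[O:9]1`. Two bonds form, C8-C4 and C5-O9, and a ring of six atoms closes with O9 in it. C4-O9 drops to a single bond, C6-C7 rises to a double bond, and C8-C6 and C7-C5 drop to single bonds. The one change between the members is the group on the methylene beside C4: a 2-furyl ring in one, a dimethylcarbamoyl group in the other. That group stands not on a reacting atom but on a neighbour of one, with the methylene between it and C4.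

From the structures the forecaster expected O9 to act as the nucleophilic end and mistook C5 for the electrophilic end, which in this diene is C8, the end far from the nitro group. On that mistaken premise, the barrier should fall as the aldehyde oxygen gains electron density. The forecaster judged that the furylmethyl group would leave the aldehyde about neutral or slightly enriched. It reasoned that the amide group would pull density from the methylene and from O9. It argued that this would weaken O9 as a nucleophile toward C5. The forecaster concluded that the 2-furyl member would have the lower barrier. It reasoned that the one carbon between the group and the reacting centre would keep the gap in check.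

Unless something else is named, barriers are counted from the separated molecules and given in electronic energy, in the gas phase, at ωB97M-V/def2-TZVP//B3LYP-D3(BJ)/def2-SVP. On the order of the two members, the blind forecast that the 2-furyl member would have the lower barrier does not hold: the barrier in electronic energy above the separated molecules at ωB97M-V/def2-TZVP//B3LYP-D3(BJ)/def2-SVP in the gas phase for the dimethylcarbamoyl member, 23.2 kcal/mol, is lower than that for the 2-furyl member, 27.7 kcal/mol. As for the size of the gap, the blind forecast of 1.5 kcal/mol for the gap by which the 2-furyl member would lie below the other, both barriers taken in electronic energy above the separated molecules at ωB97M-V/def2-TZVP//B3LYP-D3(BJ)/def2-SVP in the gas phase, came out 6.0 kcal/mol too large. Set side by side, the barrier in electronic energy above the separated molecules at ωB97M-V/def2-TZVP//B3LYP-D3(BJ)/def2-SVP in the gas phase of the 2-furyl member lies 4.5 kcal/mol above that of the dimethylcarbamoyl member.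

Each transition state has a ring of six reacting atoms and is exo. The methylene that bears the varied group is attached to C4. The next bond to ask about is C8-C4. The optimised structures show C8-C4 at 2.05 Å at the transition state of the 2-furyl member and C8-C4 at 2.02 Å at the transition state of the dimethylcarbamoyl member. Bond orders are Wiberg bond orders in the IAO basis, at B3LYP-D3(BJ)/def2-SVP. The two members are about the same in the C5-O9 distance, the mean share of their change in bond order that the two forming bonds have made and the synchronicity, all at the transition state. The transition state is central in both members. Where the step ends, the reaction energy in electronic energy between the separate, relaxed molecules of the two sides at ωB97M-V/def2-TZVP//B3LYP-D3(BJ)/def2-SVP in the gas phase for the dimethylcarbamoyl member, -33.3 kcal/mol, and that for the 2-furyl member, -33.5 kcal/mol, are about the same. Finally, the barrier in electronic energy above the separated molecules at B3LYP-D3(BJ)/def2-SVP in the gas phase for the 2-furyl member, 23.2 kcal/mol, is higher than that for the dimethylcarbamoyl member, 16.2 kcal/mol.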